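In the step `COC(=O)[C:9]#[N+:4][S-:2].C[C:7](C)=[CH:8]C=O>>COC(=O)[C:9]1=[N:4][S:2][C@H:8](C=O)[C:7]1(C)C`, the groups on the reacting atoms can be read directly from the drawing. C9 bears a methyl ester group, C7 bears two methyl groups, and C8 bears a formyl group and one hydrogen. N4 sits between C9 and S2, and S2 is the terminal atom. Partner A is `COC(=O)[C:9]#[N+:4][S-:2]`, which bears S2, N4 and C9, and partner B is `C[C:7](C)=[CH:8]C=O`, which bears C7 and C8. As drawn, from left to right, this step is a 1,3-dipolar cycloaddition of a nitrile sulfide to an alkene.

Two bonds form, C9-C7 and S2-C8. The product as drawn holds a five-membered ring. C7-C8 drops to a single bond, and C9-N4, a triple bond on the left of the arrow, is a double bond on the right. Partner A is drawn with a positive charge on N4 and a negative charge on S2, and the product carries neither.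

The drawings leave several matters open. How far have the two new bonds come at the saddle point, and what has become of the two bonds already present? Which partner gives up electrons on the way there? How high is the climb, and where does the step end?

The saddle point has a single imaginary frequency of 317i cm-1, and the optimised structure there shows 2.21 Å for C9-C7 and 2.82 Å for S2-C8 at the transition state. For comparison, the calculation places C9-C7 at 1.54 Å at the product end of the path and S2-C8 at 1.87 Å. By bond order is meant the Wiberg bond order in the IAO basis, by charge the IAO charge, at B3LYP-D3(BJ)/def2-SVP. In these terms the saddle point has C9-C7 with a bond order of 0.30 at the transition state and S2-C8 with a bond order of 0.19. The bonds already present in the partners appear as C9-N4 with a bond order of 2.09 and C7-C8 with a bond order of 1.49. Against the change from one end of the path to the other, C9-C7 stands at 32% of its change in bond order, and S2-C8 stands at 21% of its change in bond order. The two forming bonds have made 26% of their change in bond order on average, and the transition state is early. Along the path the bonds change in one stage. And the motion at the saddle point itself? Of the stretching of the two forming bonds in the imaginary mode, C9-C7 makes up 79%, and of the stretching of the two forming bonds in the imaginary mode, S2-C8 makes up 21%.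

Next comes the question of which partner gives up electrons. The frontier orbitals offer one view of it: the gap from the HOMO of partner A to the LUMO of partner B at B3LYP-D3(BJ)/def2-SVP, 4.8 eV, is larger than the gap from the HOMO of partner B to the LUMO of partner A at B3LYP-D3(BJ)/def2-SVP, 4.4 eV. Charge at the saddle point offers another, and there partner A has given up 0.03 e of charge at the transition state, and partner B has taken up 0.03 e of charge at the transition state. The sulfur end of partner A shows S2 with a charge of -0.03 e at the reactant end of the path and S2 with a charge of 0.14 e at the transition state.

How high is the climb to this saddle point? Energies are given in free energy (low modes after Grimme, 1 atm) at ωB97M-V/def2-TZVP//B3LYP-D3(BJ)/def2-SVP in the gas phase, unless something else is named, and a barrier is counted from the complex of the two partners. The calculation gives a barrier of 18.6 kcal/mol in free energy (low modes after Grimme, 1 atm) above the complex of the two partners at ωB97M-V/def2-TZVP//B3LYP-D3(BJ)/def2-SVP in the gas phase. The medium was varied as well. Going from the gas phase to the SMD (solvation model based on density) continuum model of acetonitrile at B3LYP-D3(BJ)/def2-SVP, in electronic energy, raises the barrier, counted from the separated molecules, by 2.6 kcal/mol. Where does the step end? The path closes with a -38.2 kcal/mol reaction energy in free energy (low modes after Grimme, 1 atm) between the minima at the two ends of the path at ωB97M-V/def2-TZVP//B3LYP-D3(BJ)/def2-SVP in the gas phase.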